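The question: in `FC(F)(F)c1cccc([N:5]=[N+:1]=[N-:9])c1.C[C:8]#[C:3]Br>>C[c:8]1[n:5](-c2cccc(C(F)(F)F)c2)[n:1][n:9][c:3]1Br`, which bonds change between which labelled atoms, and how high is the barrier of this step? As drawn, from left to right, this step is a 1,3-dipolar cycloaddition of an azide to an alkyne.

The bonds to be made are N5-C8 and N9-C3, and the drawing shows none broken outright. N5-C8 forms between the azide nitrogen that carries the benzene ring and the alkyne carbon that carries the methyl group. N9-C3 forms between the terminal azide nitrogen and the alkyne carbon that carries the bromine. Three further bonds belong to the change: C8-C3, drawn triple in the alkyne, and N5-N1 and N1-N9, drawn double in the azide, each stand as an aromatic ring bond in the product.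

The azide `[N-:9]=[N+:1]=[N:5]c1cccc(C(F)(F)F)c1` is a chain of three nitrogens on a benzene ring. N5 is bonded to a ring carbon and drawn neutral, N1 in the middle of the chain bears the formal positive charge, and N9 at its end bears the formal negative charge. The benzene ring also carries a trifluoromethyl group, meta to N5. The alkyne `C[C:8]#[C:3]Br` has three carbons and a substituent on each end of its triple bond: C8 bears the methyl group and C3 bears the bromine. The trifluoromethyl group, the methyl group and the bromine all reappear in the product as drawn, each on the atom that carried it.

The product `C[c:8]1[c:3](Br)[n:9][n:1][n:5]1-c1cccc(C(F)(F)F)c1` is a triazole, a five-membered ring of three nitrogens and two carbons, and it has no formal charges. N1 and N9 bear no substituent, N5 bears the benzene ring, C8 the methyl group and C3 the bromine.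

Counted from the separated molecules; in this class two molecules meet at the saddle point; all at B3LYP-D3(BJ)/def2-SVP, geometries and harmonic frequencies too, as ideal gases at 298.15 K and 1 atm each. The Gibbs free energy of activation is the electronic barrier plus the changes in zero-point energy and thermal enthalpy, plus the entropy term, which is minus the temperature times the change in entropy. This reaction's barrier: 15.8 kcal/mol in electronic energy, 28.3 kcal/mol in free energy; the correction is +12.5 kcal/mol. Two molecules become one unit at the saddle point, so free motion turns into vibration: the entropy term alone comes to +12.2 kcal/mol. 132 reactions of the class are counted: their median correction is +12.4 kcal/mol, and four of five run from +11.5 kcal/mol to +14.1 kcal/mol; here it lies inside that range. For a further reaction of the class: its electronic barrier plus 12.4 kcal/mol, margin 1.7 kcal/mol: enough in at least four of five counted reactions. For this reaction the sum is 28.2 kcal/mol, the computed barrier 28.3 kcal/mol: a gap of 0.1 kcal/mol, inside the margin.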